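Three bonds to track in `C[C:7]#[C:5]C.C1CC([S:1][OH:6])C1>>C/[CH:7]=[C:5](\C)[S@:1](C1CCC1)=[O:6]`: C7-H6 forms, C5-S1 forms, O6-H6 breaks. C7-C5 is drawn triple on the left and double on the right, and the sulfur-oxygen link is drawn single on the left and double on the right.

As drawn, from left to right, this step is a syn addition of a sulfenic acid to an alkyne over five centres, giving the vinyl sulfoxide.

Partner A is `C[C:7]#[C:5]C`, which bears C5 and C7, and partner B is `[OH:6][S:1]C1CCC1`, which bears S1, H6 and O6. Partner A is symmetric as drawn: C5 and C7 each carry one methyl group, and nothing else sits on the triple bond. Partner B has a four-membered carbon ring. That ring hangs on S1, and the only other group on S1 is O6, which holds H6. On the right, the former H6 sits on C7 and S1 sits on C5.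

H6 has to cross from O6 to C7, and S1 has to reach C5. Does all of that happen in one stretch of path, or does an intermediate turn up on the way? How far has each bond come at the saddle point? Which partner hands over electrons? What does each partner pay to get into shape?

On the count of stages, the path has a single stage. A convention for later reading: bond orders are Wiberg bond orders in the IAO basis and charges are IAO charges, at B3LYP-D3(BJ)/def2-SVP.

The optimised saddle point has C7-H6 at 1.43 Å and C5-S1 at 2.39 Å and O6-H6 at 1.18 Å at the transition state. For reference, the ends of the path have O6-H6 at 0.98 Å at the reactant end of the path, C7-H6 at 1.10 Å at the product end of the path and C5-S1 at 1.83 Å. Back at the saddle point, the bond orders give C7-H6 with a bond order of 0.37 at the transition state, C5-S1 with a bond order of 0.37 and O6-H6 with a bond order of 0.50.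

How far has each bond come? C7-H6 stands at 39% of its change in bond order, C5-S1 stands at 43% of its change in bond order and O6-H6 stands at 40% of its change in bond order. And the two bonds to the moving hydrogen? Along the path O6-H6 and C7-H6 change together, and at the transition state, O6-H6 and C7-H6 are about equally far along. For evenness across the three bonds, the calculation finds a synchronicity of 0.97 at the transition state.

Where does this leave the saddle point between reactant and product? This is a central transition state, and on average the three forming and breaking bonds stand at 41% of their change in bond order at the transition state.

Now the electrons. Which way does charge go? Partner B has given up 0.12 e of charge at the transition state, and partner A has taken up 0.12 e of charge at the transition state.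

On to the energies. What follows is electronic energy at ωB97X-D/def2-TZVP on geometries from B3LYP-D3(BJ)/def2-SVP in the gas phase, with each barrier counted from the complex of the two partners, wherever nothing else is named. How high is the climb? The computed answer is a barrier of 24.0 kcal/mol at ωB97X-D/def2-TZVP//B3LYP-D3(BJ)/def2-SVP in the gas phase, in electronic energy, above the complex of the two partners.

What does it cost to bend each partner into shape? The electronic distortion energy of partner A at B3LYP-D3(BJ)/def2-SVP in the gas phase, 20.2 kcal/mol, is smaller than that of partner B, 21.5 kcal/mol. Then the interaction comes in: the 20.2 kcal/mol of electronic energy to distort partner A, the 21.5 kcal/mol of electronic energy to distort partner B and the electronic interaction energy of -30.9 kcal/mol between them add up to the barrier of 10.8 kcal/mol in electronic energy above the separated molecules at B3LYP-D3(BJ)/def2-SVP in the gas phase.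

Where does the step end? It closes with a -22.2 kcal/mol reaction energy at ωB97X-D/def2-TZVP//B3LYP-D3(BJ)/def2-SVP in the gas phase, in electronic energy, between the minima at the two ends of the path.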